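At the reactant end of the path, two separate molecules stand side by side, and no bond joins them. The step as drawn is `Fc1c(F)c(F)c([C:5]#[N+:1][CH2-:6])c(F)c1F.C1CC[C:7](=[O:4])C1>>Fc1c(F)c(F)c([C:5]2=[N:1][CH2:6][O:4][C:7]23CCCC3)c(F)c1F`. The step drawn here, read from left to right, is a 1,3-dipolar cycloaddition of a nitrile ylide to a carbonyl group.

The molecule on the left of the sum carries a pentafluorophenyl ring on C5. C5 is triply bonded to N1, which bears a formal positive charge, and N1 is joined to the methylene carbon C6, which bears a formal negative charge. These three atoms form an open chain, with C5 and C6 at its two ends. The other molecule is a ketone: a ring of five carbons, with one of them, C7, doubly bonded to O4.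

Reading across to the right-hand side, two bonds form, C5-C7 and C6-O4. The carbon-oxygen double bond C7-O4 drops to a single bond. C5 is then drawn doubly bonded to N1, and neither N1 nor C6 carries a formal charge. The product holds a new five-membered ring beside the old one, the two rings sharing one carbon. The new ring runs through C5, N1, C6, O4 and C7, and C7 is the shared atom. The pentafluorophenyl ring stays on C5.

Two conventions apply to all that comes next. The charges are IAO charges and the bond orders are of Wiberg's kind, in the IAO basis. Unless something else is named, barriers are counted from the complex of the two partners and given in electronic energy, in the gas phase, at B3LYP-D3(BJ)/def2-SVP.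

For the path itself, the atoms to watch are C5 and C7, and C6 and O4: 3% of the way along the stretch of the path in which the bonds change, the electronic energy at B3LYP-D3(BJ)/def2-SVP in the gas phase lies 8.1 kcal/mol above the complex of the two partners; C5-C7 measures 2.55 Å (bond order 0.08), C6-O4 measures 2.69 Å (0.03).

Where does the transition state lie? The transition state is reached at 44% of the stretch of the path in which the bonds change. How high does the path go at that point? The calculation gives a barrier that comes to 13.9 kcal/mol in electronic energy above the complex of the two partners at B3LYP-D3(BJ)/def2-SVP in the gas phase. Beside it stands a barrier that comes to 13.6 kcal/mol in electronic energy above the complex of the two partners at ωB97M-V/def2-TZVP//B3LYP-D3(BJ)/def2-SVP in the gas phase. How far have the bond changes come at the transition state? Judged by how far the bond changes have come at the transition state, 29% on average (under 40% early, over 60% late), the transition state is early; the per cent of the stretch says where it lies on the way, which is another measure.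

Return to C5 and C7, and to C6 and O4: 51% of the way along the stretch of the path in which the bonds change, the electronic energy at B3LYP-D3(BJ)/def2-SVP in the gas phase lies 13.4 kcal/mol above the complex of the two partners; C5-C7 measures 2.07 Å (bond order 0.44), C6-O4 measures 2.15 Å (0.30).

From the point at 51% of that stretch the energy has 53.2 kcal/mol yet to fall to the minimum at the product end of the path. The step has a reaction energy of -39.8 kcal/mol in electronic energy between the minima at the two ends of the path at B3LYP-D3(BJ)/def2-SVP in the gas phase. B3LYP-D3(BJ)/def2-SVP puts this step's reaction energy too high: on the same geometries ωB97M-V/def2-TZVP gives -48.9 kcal/mol.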